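`C=[C:6](C)[NH:2]/[C:7](C)=[N:5]/C`

The ring of atoms in which the bonds change is the four-membered one of C6, N2, C7 and N5 at the saddle point of `C=[C:6](C)[NH:2]/[C:7](C)=[N:5]/C>>[H]/[N:2]=[C:7](\C)[N:5](C)[C:6](=C)C`. This step is classed by the bonds that change in it: a carbon-nitrogen bond forms, a carbon-nitrogen bond breaks, a carbon-nitrogen single bond becomes a double bond and a carbon-nitrogen double bond becomes a single bond; the other members are steps that start from one molecule, taken from a public data set and computed anew, that share this pattern. Membership goes by the changing bonds and by which of them share an atom, not by what else the molecule bears; the largest member has 9 non-hydrogen atoms. The reactant is an open-chain amidine in which every atom is formally neutral. Its central carbon, C7, carries a methyl group, a double bond to N5 and a single bond to N2. N5 bears a methyl group, and N2 bears one hydrogen and links C7 to C6. C6 is the inner carbon of an isopropenyl group: besides N2, it carries a methyl group and a double bond to a terminal methylene carbon. The four reacting atoms form an open chain in the reactant, with C6 bonded to N2, N2 to C7 and C7 to N5. The N5-C6 bond forms between the two ends of that chain, and the C6-N2 bond breaks in the same step. C7-N2 rises to a double bond, and N5-C7 drops to a single bond. The product is a new amidine with the isopropenyl group on N5: N2 is now an imine nitrogen bearing its hydrogen, and N5 bears three carbon substituents. In this class one molecule passes through the saddle point; its barriers here are measured from the minimum at the reactant end of the path, at B3LYP-D3(BJ)/def2-SVP, on that level's own geometries and harmonic frequencies, the gas ideal at 1 atm, 298.15 K. To reach a free energy of activation the electronic barrier is corrected for zero-point energy, for thermal enthalpy and, through minus the temperature times its change, for entropy. In free energy the barrier of this step reads 56.5 kcal/mol, in electronic energy 58.0 kcal/mol: they differ by the correction, -1.5 kcal/mol. -1.8 kcal/mol is the median correction over 76 of the class's steps, and -3.2 kcal/mol to -0.7 kcal/mol holds four in five of them; the step told here lies inside that range. With 1.8 kcal/mol taken off, the electronic barrier met the barrier in free energy within 1.4 kcal/mol in at least four of five counted steps; the same serves for a further step of the class. Here: 56.2 kcal/mol with the median correction, 56.5 kcal/mol by the calculation: 0.3 kcal/mol apart, inside the margin.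

How often such an estimate holds was counted on some computed cases of the class; for further cases it may hold less often.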